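Five atoms make up the ring in which the bonds change at the saddle point of `CC(C)[N:5]=[N+:7]=[N-:3].c1cc([C:1]#[CH:6])co1>>CC(C)[n:5]1[n:7][n:3][cH:6][c:1]1-c1ccoc1`. Three of them, N5, N7 and N3, are the nitrogen chain of `CC(C)[N:5]=[N+:7]=[N-:3]`. The other two, C1 and C6, are the ends of the triple bond of `[CH:6]#[C:1]c1ccoc1`. N5 carries the isopropyl group, N7 bears the formal positive charge and N3 the formal negative one. C1 carries the oxygen-containing ring, and C6 carries a hydrogen.

N5-C1 and N3-C6 are the two new bonds. They close the five-membered ring of `CC(C)[n:5]1[n:7][n:3][cH:6][c:1]1-c1ccoc1`, with the isopropyl group on N5 and the oxygen-containing ring on the neighbouring C1. As drawn, from left to right, this step is a 1,3-dipolar cycloaddition of an azide to an alkyne.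

The saddle point and the minima on both sides were optimised at B3LYP-D3(BJ)/def2-SVP, and each of the other levels here is a single point on those structures. What does a change of basis set do to the barrier of this step? What does a change of functional do to it? And how high is the barrier at each level?

The setting, unless another is named: electronic energy, B3LYP-D3(BJ)/def2-SVP, the gas phase, with a barrier measured from the separated molecules. Take first the level that keeps the functional and changes the basis set: from B3LYP-D3(BJ)/def2-SVP to B3LYP-D3(BJ)/6-31G(d)//B3LYP-D3(BJ)/def2-SVP the barrier, counted from the separated molecules, falls by 1.4 kcal/mol; both barriers are in electronic energy in the gas phase. Now the basis set stays and another functional comes in: from B3LYP-D3(BJ)/def2-SVP to PBE0-D3(BJ)/def2-SVP//B3LYP-D3(BJ)/def2-SVP the barrier, counted from the separated molecules, moves by 0.4 kcal/mol: the two values count as about the same; both barriers are in electronic energy in the gas phase. A third functional comes next, on the same basis set: from B3LYP-D3(BJ)/def2-SVP to ωB97X-D/def2-SVP//B3LYP-D3(BJ)/def2-SVP the barrier, counted from the separated molecules, rises by 3.5 kcal/mol; both barriers are in electronic energy in the gas phase. The final level keeps this third functional and changes the basis set: from B3LYP-D3(BJ)/def2-SVP to ωB97X-D/def2-TZVP//B3LYP-D3(BJ)/def2-SVP the barrier, counted from the separated molecules, rises by 7.6 kcal/mol; both barriers are in electronic energy in the gas phase.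

That leaves the barriers themselves. Keeping the structures of the saddle point and of the minima on both sides as B3LYP-D3(BJ)/def2-SVP gave them, the barrier in electronic energy above the separated molecules in the gas phase is 13.3 kcal/mol at B3LYP-D3(BJ)/def2-SVP, 11.9 kcal/mol at B3LYP-D3(BJ)/6-31G(d), 12.9 kcal/mol at PBE0-D3(BJ)/def2-SVP, 16.8 kcal/mol at ωB97X-D/def2-SVP and 20.9 kcal/mol at ωB97X-D/def2-TZVP.

Now the two ends of the step, the separate starting molecules on one side and the ring product on the other. The level of the geometry comes first, with a reaction energy that comes to -73.8 kcal/mol in electronic energy between the separate, relaxed molecules of the two sides at B3LYP-D3(BJ)/def2-SVP in the gas phase. Changing the basis set gives a reaction energy that comes to -75.2 kcal/mol in electronic energy between the separate, relaxed molecules of the two sides at B3LYP-D3(BJ)/6-31G(d)//B3LYP-D3(BJ)/def2-SVP in the gas phase. Next stands a reaction energy that comes to -83.2 kcal/mol in electronic energy between the separate, relaxed molecules of the two sides at PBE0-D3(BJ)/def2-SVP//B3LYP-D3(BJ)/def2-SVP in the gas phase. After it comes a reaction energy that comes to -81.1 kcal/mol in electronic energy between the separate, relaxed molecules of the two sides at ωB97X-D/def2-SVP//B3LYP-D3(BJ)/def2-SVP in the gas phase. The line closes with a reaction energy that comes to -73.1 kcal/mol in electronic energy between the separate, relaxed molecules of the two sides at ωB97X-D/def2-TZVP//B3LYP-D3(BJ)/def2-SVP in the gas phase.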